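Take the reaction as drawn and look at which groups sit on or next to the reacting atoms: `[CH2:7]=[S+:9][O-:8].C[C:4](C)=[CH:3]C=O>>C[C:4]1(C)[O:8][S:9][CH2:7][C@@H:3]1C=O`. The step drawn here, read from left to right, is a 1,3-dipolar cycloaddition of a sulfine (a thiocarbonyl oxide) to an alkene. What do you see on the alkene? C4 carries two methyl groups, and C3 carries one hydrogen and the formyl group. And on the sulfine? C7 is a methylene end, S9 stands in the middle with a positive formal charge, and O8 is the other end with a negative one. Which bonds are new on the product side? You find C7-C3, joining the methylene end to the carbon with the formyl group, and O8-C4, joining the oxygen end to the carbon with the two methyl groups. What becomes of the two double bonds? C3-C4 drops to a single bond, and C7-S9 drops to a single bond. The product is a ring of five atoms with no formal charges, and C3 is a stereocentre in it. By reaction energy is meant the difference between the separate, relaxed molecules of the two sides; electronic energies in the gas phase are used throughout; both levels are run on one set of geometries, from B3LYP-D3(BJ)/def2-SVP. For this step the calculation gives a reaction energy of -34.2 kcal/mol at B3LYP/def2-SVP and of -42.2 kcal/mol at B3LYP-D3(BJ)/def2-SVP: a shift of -8.0 kcal/mol. Among the 512 steps counted for this class, the shift has a median of -9.6 kcal/mol, eight of ten from -11.6 kcal/mol to -7.4 kcal/mol; this step is among those counted and lies inside that span. With a further step of this class in hand, the class's rule gives that step's reaction energy at B3LYP-D3(BJ)/def2-SVP as the one at B3LYP/def2-SVP less 9.6 kcal/mol, allowing 2.2 kcal/mol, that span's farthest reach from its median; it is the shift's spread that the margin measures: how near either level comes to the true value is another matter. Worked on this step, -34.2 kcal/mol less 9.6 kcal/mol makes -43.8 kcal/mol; the value computed at B3LYP-D3(BJ)/def2-SVP is -42.2 kcal/mol, 1.6 kcal/mol away, inside the margin. A basis as small as def2-SVP describes oxidised sulfur poorly. This step's reaction energy is better taken from ωB97M-V/def2-TZVP, which on the same geometries gives -35.5 kcal/mol.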